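`CC(C)[C:6](C)=[O+:3][BH3-:5]`

Bonds to make and break: H5-C6 forms and B5-H5 breaks, in `CC(C)[C:6](C)=[O+:3][BH3-:5]>>CC(C)[C@@H:6](C)[O:3][BH2:5]`. The step drawn here, read from left to right, is a hydride shift from boron to carbon in the Lewis adduct of a borane and a carbonyl compound.

In the reactant, B5 carries H5, two further hydrogens and a formal negative charge, and it is bonded to O3. O3 carries the formal positive charge and is double-bonded to C6. C6 bears a methyl group and an isopropyl group, and no hydrogen. H5 passes from B5 to C6, and C6-O3 drops to a single bond. The product is an alkoxyborane with no formal charges. C6 has four different substituents, namely the former H5, O3, the methyl group and the isopropyl group, and it is drawn with a defined configuration. B5 has two hydrogens and O3 as its neighbours, and O3 links B5 to C6.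

The zero of every barrier is the reactant at its lowest located minimum; the structures are the gas-phase ones throughout, and a solvent model is laid on them in single-point calculations; the level is B3LYP-D3(BJ)/def2-SVP throughout, and the kind of energy is electronic. The barrier of this step is 17.4 kcal/mol in the gas phase, 19.8 kcal/mol in a conductor-like polarizable continuum model of acetonitrile, a shift of +2.4 kcal/mol with the change of medium. Among the steps counted for the class, 257 in all, eight of ten shifts lie from +2.0 kcal/mol to +3.4 kcal/mol, around a median of +2.8 kcal/mol; this step, itself counted, lies within that span. As for a further step of this class, the estimate of the barrier in the conductor-like model of acetonitrile is the value in the gas phase plus 2.8 kcal/mol, the margin being 0.8 kcal/mol, the farthest that the span runs from its median; the margin is as wide as the shift scatters in the class and says nothing of a model's accuracy. Taking this step as the case, 17.4 kcal/mol plus 2.8 kcal/mol is 20.2 kcal/mol, beside 19.8 kcal/mol computed in the conductor-like model of acetonitrile; the two lie 0.4 kcal/mol apart, inside the margin; the barrier in the gas phase, left as it is, lies 2.4 kcal/mol from the value computed in the conductor-like model of acetonitrile.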